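In `Fc1ccc([C:7]#[N+:4][O-:9])cc1.C[C:6]#[CH:8]>>C[c:6]1[o:9][n:4][c:7](-c2ccc(F)cc2)[cH:8]1`, the bonds that have to be made are C7-C8 and O9-C6. As drawn, from left to right, this step is a 1,3-dipolar cycloaddition of a nitrile oxide to an alkyne. The drawing breaks no bond outright: C7-N4 and C8-C6, both triple bonds in the reactants, are double bonds in the product. In the nitrile oxide, the chain runs from C7 through N4 to O9, with the formal positive charge on N4 and the formal negative charge on O9. C7, at the other end of that chain, bears a benzene ring with a fluorine para to the point of attachment. The alkyne is propyne: its internal carbon C6 bears a methyl group, and its terminal carbon C8 bears a hydrogen. The new ring is a five-membered isoxazole made up of O9, N4, C7, C8 and C6, and it carries no formal charges. The fluorophenyl ring stands on C7, next to N4, the methyl group stands on C6, next to O9, and the hydrogen stands on C8, between them. Geometries from B3LYP-D3(BJ)/def2-SVP; on them electronic energies in the gas phase, barriers from the separated molecules. This step's barrier is 10.6 kcal/mol at B3LYP-D3(BJ)/def2-SVP and 12.9 kcal/mol at B3LYP-D3(BJ)/def2-TZVP: it moves by +2.3 kcal/mol. The 138 steps of its class computed alike show +2.8 kcal/mol in the median for that change, eight of ten between +2.1 kcal/mol and +3.7 kcal/mol: this step lies inside that span. For a next step computed alike expect the barrier at B3LYP-D3(BJ)/def2-TZVP within 0.9 kcal/mol of its barrier at B3LYP-D3(BJ)/def2-SVP plus the class's median: of the steps counted, eight of ten or more bear that out. Left as it stands, this step's 10.6 kcal/mol at B3LYP-D3(BJ)/def2-SVP lies 2.3 kcal/mol from its barrier at B3LYP-D3(BJ)/def2-TZVP; once the median is added the distance is 0.5 kcal/mol (the sum: 13.4 kcal/mol): within the allowance. This step is not among the 138 steps counted.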